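The groups at the reacting atoms can be read off the structures as drawn: `c1cc(CN[C@@H](/C([C:3](=O)[O-:6])=C/C)C2CCCCC2)ccc1N.C[CH2:5][Br:7]>>C(/C)=C(\[C@@H](C1CCCCC1)NCc1ccc(cc1)N)[C:3](=O)[O:6][CH2:5]C.[Br-:7]`. In the substrate, O6 is the formally negative oxygen of a carboxylate on C3, and C3 also carries a second oxygen through a double bond. C3 is joined to an alkene carbon, whose partner in the double bond bears a methyl group. The same alkene carbon carries a stereocentre with one hydrogen, a cyclohexyl ring and a secondary amine nitrogen. That nitrogen bears a benzyl group, with a further amino group at the para position of the benzene ring. In the bromoethane, C5 is a methylene carbon that carries Br7, two hydrogens and a methyl group. Both nitrogens, the alkene and both rings stand unchanged on the two sides of the reaction.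

As drawn, the step is a substitution of halide by a carboxylate.

One bond forms, O6-C5, and one breaks, C5-Br7. The formal negative charge stands on O6 in the substrate; in the products it belongs to the bromide, and C3 is the carbonyl carbon of an ethyl ester.

How long are the two bonds at C5 at the saddle point? For scale, the calculation gives C5-Br7 of length 1.99 Å at the start of the path and O6-C5 measuring 1.45 Å in the path's last minimum. The saddle point shows O6-C5 at 2.07 Å and C5-Br7 at 2.48 Å in the transition state. Here, GFN2-xTB yielded charges and Wiberg bond orders. What bond orders go with these lengths? The transition state has O6-C5 with a bond order of 0.29 at the saddle and C5-Br7 with a bond order of 0.50. And the bond between C3 and O6, drawn single on both sides? The optimised structure has C3-O6 with a bond order of 1.38.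

What angle do O6 and Br7 make at C5? The saddle point places O6-C5-Br7 at 158° at the saddle.

The formal negative charge of the reactants sits on the substrate. Which partner gives electrons? The substrate has given up charge at the saddle point, and the bromoethane has taken up charge at the transition state.

How large is the barrier?

The neural network potential OrbMol v2 gave both geometries and energies.

Throughout, values are gas-phase free energy (298 K and 1 atm, low modes treated after Grimme), measured from the two partners' complex, except where stated.

For this step the computation yields a 13.5 kcal/mol barrier. The barrier comes from one initial conformer. The potential was trained to match ωB97M-V with def2-TZVPD.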